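`C[O:8][C@:1]1(C)[N:7]=[N:3]1`

A methoxy group, bonded through O8, and a methyl group sit on the same ring carbon, C1, in the reaction drawn as `C[O:8][C@:1]1(C)[N:7]=[N:3]1>>C[O:8][C:1]C.[N:7]#[N:3]`. The step drawn here, read from left to right, is a loss of dinitrogen from a diazirine to a carbene. The reactant `C[O:8][C:1]1(C)[N:7]=[N:3]1` is a three-membered ring of C1, N7 and N3, in which N7 and N3 are joined by a double bond and C1 has four neighbours: N7, N3, O8 and the methyl carbon. O8 carries a methyl group of its own. Two bonds break in the step, C1-N7 and C1-N3. The two nitrogen atoms leave as `[N:7]#[N:3]`, where N7-N3 is drawn as a triple bond. The other product, `C[C:1][O:8]C`, is the carbene, with C1 bonded to O8 and to the methyl carbon. Every structure stays as optimised in the gas phase; a solvent model changes the energy alone; as its zero a barrier has the reactant at its lowest located minimum; barriers are told in electronic energy, at B3LYP-D3(BJ)/def2-SVP. This step's barrier stands at 26.6 kcal/mol in a conductor-like polarizable continuum model of acetonitrile and at 26.8 kcal/mol in the SMD (solvation model based on density) continuum model of acetonitrile, and the shift is +0.2 kcal/mol. Looking at all 105 counted steps of this class, this change of model moves the barrier by +0.6 kcal/mol in the median; +0.1 kcal/mol to +1.0 kcal/mol covers eight of ten steps; this step is one of the counted; it lies within that span. For a further step that belongs to this class, the barrier in the SMD model of acetonitrile is estimated as the one in the conductor-like model of acetonitrile plus 0.6 kcal/mol; the margin on that is 0.5 kcal/mol (so far does the span reach from its median); the margin is as wide as the shift scatters in the class and says nothing of a model's accuracy; the margin of this class is larger than half of its median shift (0.5 kcal/mol against 0.6 kcal/mol): in eight of ten counted steps the barrier shifts the same way, by +0.1 kcal/mol at one end and +1.0 kcal/mol at the other. For the step at hand, 26.6 kcal/mol plus 0.6 kcal/mol gives 27.2 kcal/mol; the barrier computed in the SMD model of acetonitrile is 26.8 kcal/mol; the two lie 0.4 kcal/mol apart, inside the margin; the barrier in the conductor-like model of acetonitrile, left as it is, lies 0.2 kcal/mol from the value computed in the SMD model of acetonitrile: nearer than the rule's estimate.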